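`COc1ccc([C:4]#[N+:8][N-:5]/[CH:2]=[N:1]/C)cc1`

Right, structures before anything else. I read the chain atom by atom. C4 carries an aryl ring, and that ring has a methoxy group para to C4. C4 is triple-bonded to N8. N8 bears a formal plus charge. Next to N8 comes N5, with a formal minus charge. N5 is joined to C2. C2 carries one hydrogen and has a double bond to N1. N1 carries a methyl group. So the chain runs C4, N8, N5, C2, N1, with the aryl ring at one end and the methyl group at the other.

Now the step as drawn: `COc1ccc([C:4]#[N+:8][N-:5]/[CH:2]=[N:1]/C)cc1>>COc1ccc(-[c:4]2[n:1](C)[cH:2][n:5][n:8]2)cc1`. The step drawn here, read from left to right, is a ring closure of an N-imidoyl nitrile imine to a 4H-1,2,4-triazole.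

I take the bonds one at a time. C4-N1 forms. That is the one new bond in the drawing. The product has a five-membered ring. Its members are C4, N1, C2, N5 and N8. The methyl group stays on N1, and the aryl ring stays on C4. C2 keeps its hydrogen. Now the drawn bonds around the ring. N5-C2 rises to a double bond. C2-N1 drops to a single bond. C4-N8 is triple on the left and double in the ring as I draw it. The formal charges on N8 and N5 are gone on the right.

That is all I can read off the drawings. For the path I need my terms. What follows is electronic energy at B3LYP-D3(BJ)/def2-SVP in the gas phase wherever nothing else is named, with each barrier counted from the minimum at the reactant end of the path. Bond orders are Wiberg bond orders in the IAO basis. The path runs in one stage.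

Where does the transition state lie? The transition state comes at 18% of the stretch of the path in which the bonds change. How far has the bond change come there? Judged by how far the bond change has come at the transition state, 12% (under 40% early, over 60% late), the transition state is early; the per cent of the stretch says where it lies on the way, which is another measure.

The bond to watch is C4-N1. 18% into the stretch of the path in which the bonds change, the electronic energy at B3LYP-D3(BJ)/def2-SVP in the gas phase stands at 6.2 kcal/mol above the minimum at the reactant end of the path; C4-N1 is 2.45 Å long (bond order 0.19).

How high is the barrier on this path? The calculation gives a barrier in electronic energy above the minimum at the reactant end of the path at B3LYP-D3(BJ)/def2-SVP in the gas phase that comes to 6.2 kcal/mol. Right beside it stands a barrier in electronic energy above the minimum at the reactant end of the path at ωB97M-V/def2-TZVP//B3LYP-D3(BJ)/def2-SVP in the gas phase that comes to 5.0 kcal/mol.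

I move along the path and keep my eye on C4-N1. At what point is that bond half changed? C4-N1 is half changed at 57% of the stretch of the path in which the bonds change.

I stay with C4-N1 and read it once more. 76% into the stretch of the path in which the bonds change, the electronic energy at B3LYP-D3(BJ)/def2-SVP in the gas phase stands at 17.1 kcal/mol below the minimum at the reactant end of the path; C4-N1 is 1.72 Å long (bond order 0.91).

Then, the point at 76% of that stretch is not the path's end: its energy stands 34.6 kcal/mol above the minimum at the product end of the path. The ring closure has a reaction energy in electronic energy between the minima at the two ends of the path at B3LYP-D3(BJ)/def2-SVP in the gas phase that comes to -51.7 kcal/mol. With the geometries unchanged, a better level, ωB97M-V/def2-TZVP, gives this step a reaction energy of -60.0 kcal/mol.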